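`CC[C:4]1=[CH:7][S:3][C:9](C)(C)[CH:2]=[CH:8]1`

S3-C9 is the one bond that has to break in `CC[C:4]1=[CH:7][S:3][C:9](C)(C)[CH:2]=[CH:8]1>>CC/[C:4]([CH:7]=[S:3])=[CH:8]/[CH:2]=[C:9](C)C`, and none has to be made. As drawn, from left to right, this step is a six-electron ring opening of a 2H-thiopyran, in which the bond from sulfur to the saturated ring carbon breaks, to an open-chain thiocarbonyl compound with a cis middle double bond. Drawing it out for myself: the reactant's six-membered ring runs C4, C7, S3, C9, C2, C8 and back to C4. It holds two double bonds, C4-C7 and C2-C8, joined through the single bond C8-C4. S3 links C7, which bears one hydrogen, to C9, the saturated ring carbon with its two methyl groups. C4 bears the ethyl group, and C2 and C8 bear one hydrogen each. Now the bookkeeping on the rest of the skeleton. S3-C7 rises to a double bond, C9-C2 rises to a double bond, and C8-C4 rises to a double bond. C4-C7 drops to a single bond, and C2-C8 drops to a single bond. New in the product is an open chain with three double bonds: S3 is bound to C7 alone, as a terminal thiocarbonyl sulfur, and C9 is a chain end doubly bonded to C2. The two barriers are taken from the reactant at its lowest located minimum; one level serves throughout, B3LYP-D3(BJ)/def2-SVP in the gas phase, for geometries and harmonic frequencies too; in this class one molecule passes through the saddle point. The zero-point energy is the vibrational energy left at absolute zero; the saddle point's share less the starting point's is added to the electronic barrier. This step's barrier goes from 24.5 kcal/mol in electronic energy to 23.1 kcal/mol with zero-point energy: by -1.4 kcal/mol. 53 steps counted for the class: a median correction of -1.4 kcal/mol, four in five between -1.5 kcal/mol and -1.2 kcal/mol; this step's correction lies inside that range. To estimate a further step of this class, take 1.4 kcal/mol off its electronic barrier and expect to be within 0.2 kcal/mol, as for at least four in five counted steps. 24.5 kcal/mol less 1.4 kcal/mol leaves 23.1 kcal/mol; computed: 23.1 kcal/mol; the gap, 0.0 kcal/mol, lies inside the margin. This step's electronic barrier is better taken from ωB97M-V/def2-TZVP, which on the same geometries gives 32.9 kcal/mol.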